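Look at what sits on the reacting atoms in `N=[C:1](N)[NH2:3].C/[N:6]=[CH:8]\C>>[H]/N=[C:1](\N)[CH:8](C)[N:6](C)[NH2:3]`: amino groups and an imino group at one carbon, a methyl group at the other carbon and a methyl group at the imine nitrogen. In this step, as in every member of its class, a carbon-carbon bond forms, a nitrogen-nitrogen bond forms, a carbon-nitrogen bond breaks and a carbon-nitrogen double bond becomes a single bond; the members are steps that start from two molecules, all from a public data set and recomputed here. Of a structure only the changing bonds, and which of them have an atom in common, decide on membership; 10 non-hydrogen atoms is the largest member's size. What are these two molecules? The one on the left is guanidine, with C1 as its central carbon and N3 as one of its two amino nitrogens. The one on the right is an imine, with its double bond between C8 and N6, and C8 also carries a hydrogen. Which bonds change between these atoms? C8-C1 forms, joining the imine carbon to the guanidine carbon. N6-N3 forms, tying the imine nitrogen to that amino nitrogen. C1-N3 breaks, and the amino group N3 passes from C1 to N6. C8-N6 drops to a single bond. What shape do the reacting atoms take at the saddle point? C1, N3, N6 and C8 form a ring of four atoms there. And what is new in the product? C1 is now an amidine carbon, bearing C8 where it bore N3, and N6 is a hydrazine nitrogen with three single bonds, to its methyl group, to C8 and to N3. Counted from the separated molecules: electronic energies, gas phase, geometries from B3LYP-D3(BJ)/def2-SVP throughout. At B3LYP-D3(BJ)/def2-SVP this step's barrier is 78.2 kcal/mol, at ωB97M-V/def2-TZVP 85.3 kcal/mol: a move by +7.1 kcal/mol. Its class, 44 steps computed alike, has a median of +6.7 kcal/mol for that change, with eight of ten from +4.8 kcal/mol to +9.7 kcal/mol: this step lies inside that span. Take the barrier at B3LYP-D3(BJ)/def2-SVP of a next step computed alike and add the median of its class; the barrier at ωB97M-V/def2-TZVP should lie within 3.0 kcal/mol of that: it held in eight of ten or more of these steps. With nothing added this step's barriers at B3LYP-D3(BJ)/def2-SVP and at ωB97M-V/def2-TZVP lie 7.1 kcal/mol apart; with the median added the sum reads 84.9 kcal/mol and misses by 0.4 kcal/mol: within the allowance. This step is itself among the 44 steps counted.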